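Notes to self, one step. The forecaster could see the structures, the bonds that change, the level, the medium and the question, and it could see no number from the calculation. Everything on its side has to come out of the drawing, so the drawing goes down here as well.

The step as drawn is `C/[N+:5]([CH2-:3])=[CH:9]/C.C[CH:4]=[CH2:7]>>C[N:5]1[CH2:3][C@@H:4](C)[CH2:7][C@H:9]1C`.

The step drawn here, read from left to right, is a 1,3-dipolar cycloaddition of an azomethine ylide to an alkene.

Partner A is `[CH2-:3]/[N+:5](C)=[CH:9]\C`, which bears C3, N5 and C9, and partner B is `[CH2:7]=[CH:4]C`, which bears C4 and C7.

Reading the drawing: N5 carries a methyl and sits between C3 and C9. C3 is a bare methylene end with the formal negative charge, and N5 holds the formal positive charge. C9 bears a methyl and is double-bonded to N5. In partner B, C4 bears the methyl and C7 is the terminal methylene end of the double bond. Two bonds form, C9-C7 and C3-C4, and that closes a five-membered ring of N5, C3, C4, C7 and C9. C9-N5 drops to a single bond, and C7-C4 drops to a single bond. The product ring carries three methyl groups, on N5, C4 and C9.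

The forecaster reasoned that an alkene with no activating group would face a higher barrier than an electron-poor one. It thought the ylide reactive enough to keep that barrier accessible. It reasoned that the bare end C3 would be the more nucleophilic terminus and would lead in bond formation. The forecaster judged that the methyl on C4 would roughly cancel that lead. It still expected C3-C4 to come out slightly shorter than C9-C7. Both forming bonds should be long at the transition state. The forecaster inferred from those long bonds and an exothermic ring closure that the transition state would be early.

Now the calculation, with the geometry of the saddle point going down bond by bond and the energies kept for the end. The saddle point on this path carries a single imaginary frequency of 317i cm-1, and the path has a single stage.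

Start with the bond from C9 to the terminal carbon. The optimised structure has a C9-C7 distance of 2.44 Å at the transition state. The forecast of 2.30 Å for C9-C7 is 0.14 Å shorter than the calculated value and counts as a hit. For scale, the path closes with a C9-C7 distance of 1.54 Å at the product end of the path.

Then the bond from C3 to the methyl-bearing C4. The transition state holds a C3-C4 distance of 2.48 Å at the transition state. The forecast of 2.22 Å for C3-C4 is 0.26 Å shorter than the calculated value. For this bond too, the path closes with a C3-C4 distance of 1.54 Å at the product end of the path.

Distances alone leave open how much bonding is there, so bond orders are the next thing to write down. By bond order is meant the Wiberg bond order in the IAO basis, by charge the IAO charge, at B3LYP-D3(BJ)/def2-SVP. The bond order of C9-C7 at the transition state, 0.26, and that of C3-C4, 0.26, are about the same. For the bonds present in the partners, I note C9-N5 with a bond order of 1.31 at the transition state, C3-N5 with a bond order of 1.31 and C7-C4 with a bond order of 1.66.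

The two carbons of partner B can be traced through their charges. On C7 the path opens with a charge of -0.30 e on C7 at the reactant end of the path and reaches a charge of -0.33 e on C7 at the transition state. On C4 it opens with a charge of -0.11 e on C4 at the reactant end of the path and reaches a charge of -0.15 e on C4 at the transition state.

How does the motion over the saddle point divide between the two new bonds? Here C9-C7 makes up 48% of the stretching of the two forming bonds in the imaginary mode, while C3-C4 makes up 52% of the stretching of the two forming bonds in the imaginary mode. Along the path C9-C7 and C3-C4 change together.

How far along is the structure, then? C9-C7 stands at 25% of its change in bond order at the transition state, and C3-C4 stands at 24% of its change in bond order. On average the two forming bonds stand at 25% of their change in bond order. The blind forecast that the transition state would be early holds: this is an early transition state.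

Before the energies, the frontier orbitals of the separate partners go on the page. Partner A has the HOMO of partner A at -4.1 eV at B3LYP-D3(BJ)/def2-SVP and the LUMO of partner A at 0.2 eV at B3LYP-D3(BJ)/def2-SVP. Partner B has the HOMO of partner B at -7.0 eV at B3LYP-D3(BJ)/def2-SVP and the LUMO of partner B at 0.4 eV at B3LYP-D3(BJ)/def2-SVP. The gap from the HOMO of partner B to the LUMO of partner A at B3LYP-D3(BJ)/def2-SVP, 7.2 eV, is larger than the gap from the HOMO of partner A to the LUMO of partner B at B3LYP-D3(BJ)/def2-SVP, 4.5 eV.

That leaves the energetics. Unless something else is named, an energy here is an electronic energy at ωB97M-V/def2-TZVP on geometries from B3LYP-D3(BJ)/def2-SVP in the gas phase and a barrier is counted from the complex of the two partners. Across the whole step the calculation gives a reaction energy of -67.5 kcal/mol at ωB97M-V/def2-TZVP//B3LYP-D3(BJ)/def2-SVP in the gas phase, in electronic energy, between the minima at the two ends of the path. The climb to the saddle point comes out as a barrier of 6.2 kcal/mol at ωB97M-V/def2-TZVP//B3LYP-D3(BJ)/def2-SVP in the gas phase, in electronic energy, above the complex of the two partners. The blind forecast of 13.0 kcal/mol for the barrier in electronic energy above the complex of the two partners at ωB97M-V/def2-TZVP//B3LYP-D3(BJ)/def2-SVP in the gas phase lies 6.8 kcal/mol over the calculated value.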